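Groups on and next to the reacting atoms, read off the drawing: `c1ccc([C:3]([CH:1]=[CH2:2])=[N+:5]=[N-:8])cc1>>c1ccc([C:3]2=[CH:1][CH2:2][N:8]=[N:5]2)cc1`. The step drawn here, read from left to right, is a 1,5-electrocyclisation of a vinyldiazo compound to a 3H-pyrazole.

Left side, `[CH2:2]=[CH:1][C:3](=[N+:5]=[N-:8])c1ccccc1`. C3 is the hub of this molecule and bears three things: the phenyl ring, the vinyl group and the diazo group. The vinyl group is C1 and C2. C1 is the inner carbon, bonded to C3 and carrying one hydrogen; C2 is the methylene end, with two hydrogens and nothing beyond C1. The diazo group is N5 and N8. N5 sits on C3 and carries the formal plus charge; N8 is the outer nitrogen, carries the formal minus charge and has no substituent at all. The two charges stand on neighbouring atoms and the molecule as a whole is neutral. The chain C2, C1, C3, N5, N8 has the methylene carbon at one end and the outer nitrogen at the other, and the phenyl ring stands on its middle atom. Apart from hydrogens, that phenyl ring is the only substituent on the chain.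

Now the changes. C2-N8 forms, joining the two ends of the chain. C1-C3 rises to a double bond, and C2-C1 and C3-N5 each drop to a single bond. N5-N8 is drawn double on both sides of the arrow. Nothing leaves: the product is an isomer of the reactant.

Right side, `[CH:1]1=[C:3](c2ccccc2)[N:5]=[N:8][CH2:2]1`: a new ring of five atoms, C3, C1, C2, N8, N5. In it C2 is a methylene carbon bonded to N8, C1 still has its one hydrogen, C3 has the phenyl ring, and N5 and N8 are neutral as drawn.

In this class one molecule passes through the saddle point; level, geometries and harmonic frequencies: B3LYP-D3(BJ)/def2-SVP, gas phase; both barriers count from the reactant at its lowest located minimum. Added here is the change in zero-point energy, the energy that a molecule's vibrations keep even at absolute zero. 23.7 kcal/mol in electronic energy, 22.9 kcal/mol with zero-point energy: a correction of -0.8 kcal/mol. 57 reactions of the class are counted: their median correction is -1.0 kcal/mol, and four of five run from -1.2 kcal/mol to -0.8 kcal/mol. What to try on a further reaction of the class: take off 1.0 kcal/mol, allow a margin of 0.2 kcal/mol; at least four cases in five stayed inside that. Here: 23.7 kcal/mol less 1.0 kcal/mol leaves 22.7 kcal/mol, against 22.9 kcal/mol computed: 0.2 kcal/mol apart, inside the margin.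

How often such an estimate holds was counted on some computed cases of the class; for further cases it may hold less often.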